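How far along its path does the saddle point of this step lie, and where does that stand among the steps of its class?

At the reactant end of the path, before any bond has started to change, a single molecule stands on the left of the reaction as drawn: `N#Cc1cccc([C@H:1]2[CH:2]=[CH:6][CH2:5][N:7]=[N:8]2)c1>>N#Cc1cccc(/[CH:1]=[CH:2]/[CH:6]=[CH2:5])c1.[N:7]#[N:8]`. As drawn, from left to right, this step is a retro-Diels-Alder loss of dinitrogen from a 3,6-dihydropyridazine to a diene.

The reactant is a six-membered ring of four carbon atoms and two nitrogen atoms. Read round the ring, the atoms run C1, C2, C6, C5, N7, N8, and N8 is bonded back to C1. The ring holds two double bonds as drawn, C2-C6 and N7-N8, and the four other ring bonds are single. C1 is the one stereocentre of the molecule. It bears a hydrogen and a benzene ring, and that benzene ring carries a cyano group meta to C1. C1 stands next to N8 on one side and next to the alkene carbon C2 on the other. C5, the other carbon bonded to nitrogen, is a methylene group with two hydrogens and no further substituent; its neighbours are N7 and the alkene carbon C6. C2 and C6 each bear one hydrogen. N7 and N8 bear nothing beyond their ring bonds. The two carbons that hold the nitrogen atoms differ as drawn: C1 has the aryl group, C5 has hydrogens alone.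

On the right of the arrow stand two molecules. One is the open chain C1, C2, C6, C5, with the cyano-substituted benzene ring still on C1 and with C5 as its methylene end. The other is dinitrogen, made of N7 and N8 alone. Going from left to right, two bonds break, C1-N8 and C5-N7, and these are the two links between the nitrogen pair and the carbon chain. No new bond between separate atoms forms as drawn. The remaining changes lie along bonds that are already there: C1-C2 rises to a double bond, C6-C5 rises to a double bond, C2-C6 drops to a single bond, and N7-N8 rises to a triple bond. The cyano group and the benzene ring change none of their bonds in the step.

Counted from the minimum at the reactant end of the path, the energies are electronic, at B3LYP-D3(BJ)/def2-SVP in the gas phase; how far a bond has come is measured by the share made of its change in Wiberg bond order from end to end of the path. The step has a barrier of 6.0 kcal/mol and a reaction energy of -36.4 kcal/mol. The saddle point has C1-N8 at 1.92 Å (bond order 0.54) and C5-N7 at 1.68 Å (bond order 0.71).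

At the saddle point the two breaking bonds have come 34% of their way on the mean; its class, 274 steps computed alike, has a median of 38%, with eight of ten from 35% to 41%: this step lies at the lower edge of that span, within a point of its end. Cut in two at their median reaction energy, -31.5 kcal/mol, these steps stand so: the more downhill half has its saddle points at a median of 38%, the other half at 39%: within a point of each other: in this class the two halves do not part; this step is of the more downhill half. Over 87 classes computed alike the classes' saddle points lie at a median of 27% in the most downhill third of the classes, by their median reaction energies (-107.9 kcal/mol to -31.5 kcal/mol), of 39% in the middle third and of 51% in the third at the uphill end (-9.5 kcal/mol to +39.7 kcal/mol); this step's class, at -31.5 kcal/mol, stands in the first third; for related steps textbooks know this direction, the more downhill the earlier the saddle point, as the Hammond postulate. Eight of ten or more of the steps of this step's class keep within 3 points of its median; allow for as much on a next step of the class.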